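`CC(C)(C)[N+:7](=[CH2:9])[O-:5].FC(F)(F)OC[C:8]#[CH:4]`

Five atoms make up the ring in which the bonds change at the saddle point: C9, N7 and O5 of the one molecule and C8 and C4 of the other, in the step `CC(C)(C)[N+:7](=[CH2:9])[O-:5].FC(F)(F)OC[C:8]#[CH:4]>>CC(C)(C)[N:7]1[CH2:9][C:8](COC(F)(F)F)=[CH:4][O:5]1`. As drawn, from left to right, this step is a 1,3-dipolar cycloaddition of a nitrone to an alkyne.

The structures as drawn say what has to happen. In `[CH2:9]=[N+:7]([O-:5])C(C)(C)C`, N7 carries the tert-butyl group and a formal positive charge, O5 carries a formal negative charge, and C9 is a methylene end doubly bonded to N7. In `[CH:4]#[C:8]COC(F)(F)F`, C8 and C4 are the two alkyne carbons: C4 bears a hydrogen, and C8 bears the methylene group that leads to the trifluoromethoxy group. Two bonds form, C9-C8 and O5-C4. C9-N7 drops to a single bond, and C8-C4, drawn triple on the left, is drawn double on the right. The product `CC(C)(C)[N:7]1[CH2:9][C:8](COC(F)(F)F)=[CH:4][O:5]1` is a ring of five atoms, in the sequence N7, C9, C8, C4, O5.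

The saddle point and the minima on both sides were optimised at B3LYP-D3(BJ)/def2-SVP, and every other level in this discussion is a single point on those geometries. For the energies, the level is B3LYP-D3(BJ)/def2-SVP in the gas phase, the energies are given in electronic energy and a barrier is counted from the separated molecules, unless something else is named. Two questions stay open at this stage. How high is the barrier to this one saddle point, and by how much does the number differ from level to level? The comparison covers this single case and passes no verdict on any of the levels.

Four single-point levels stand beside the geometry's own, and the shifts come before the barriers. The opening one keeps the functional and changes the basis set. Going from B3LYP-D3(BJ)/def2-SVP to B3LYP-D3(BJ)/def2-TZVP//B3LYP-D3(BJ)/def2-SVP, in electronic energy in the gas phase, raises the barrier, counted from the separated molecules, by 5.0 kcal/mol. The next level brings in a different functional as well. Going from B3LYP-D3(BJ)/def2-SVP to PBE0-D3(BJ)/def2-TZVP//B3LYP-D3(BJ)/def2-SVP, in electronic energy in the gas phase, raises the barrier, counted from the separated molecules, by 3.1 kcal/mol. A third functional comes on the same basis set as that level. Going from B3LYP-D3(BJ)/def2-SVP to ωB97M-V/def2-TZVP//B3LYP-D3(BJ)/def2-SVP, in electronic energy in the gas phase, raises the barrier, counted from the separated molecules, by 5.3 kcal/mol. The final single point takes a further functional and a basis set of another family. Going from B3LYP-D3(BJ)/def2-SVP to M06-2X/6-31G(d)//B3LYP-D3(BJ)/def2-SVP, in electronic energy in the gas phase, raises the barrier, counted from the separated molecules, by 2.0 kcal/mol.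

Now the barriers themselves, in the same order. The geometry's own level gives a 6.1 kcal/mol barrier at B3LYP-D3(BJ)/def2-SVP in the gas phase, in electronic energy, above the separated molecules. The saddle point then carries an 11.1 kcal/mol barrier at B3LYP-D3(BJ)/def2-TZVP//B3LYP-D3(BJ)/def2-SVP in the gas phase, in electronic energy, above the separated molecules. Next comes a 9.2 kcal/mol barrier at PBE0-D3(BJ)/def2-TZVP//B3LYP-D3(BJ)/def2-SVP in the gas phase, in electronic energy, above the separated molecules. The third single point gives an 11.4 kcal/mol barrier at ωB97M-V/def2-TZVP//B3LYP-D3(BJ)/def2-SVP in the gas phase, in electronic energy, above the separated molecules. The series closes with an 8.1 kcal/mol barrier at M06-2X/6-31G(d)//B3LYP-D3(BJ)/def2-SVP in the gas phase, in electronic energy, above the separated molecules.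

What remains is the whole step, from the two separate molecules to the finished ring. The geometry's own level gives a reaction energy of -53.4 kcal/mol at B3LYP-D3(BJ)/def2-SVP in the gas phase, in electronic energy, between the separate, relaxed molecules of the two sides. The single points then supply a reaction energy of -45.1 kcal/mol at B3LYP-D3(BJ)/def2-TZVP//B3LYP-D3(BJ)/def2-SVP in the gas phase, in electronic energy, between the separate, relaxed molecules of the two sides. Next comes a reaction energy of -53.8 kcal/mol at PBE0-D3(BJ)/def2-TZVP//B3LYP-D3(BJ)/def2-SVP in the gas phase, in electronic energy, between the separate, relaxed molecules of the two sides. The third single point gives a reaction energy of -52.3 kcal/mol at ωB97M-V/def2-TZVP//B3LYP-D3(BJ)/def2-SVP in the gas phase, in electronic energy, between the separate, relaxed molecules of the two sides. The series closes with a reaction energy of -58.2 kcal/mol at M06-2X/6-31G(d)//B3LYP-D3(BJ)/def2-SVP in the gas phase, in electronic energy, between the separate, relaxed molecules of the two sides.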